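Start with `[CH:8]#[N+:1][CH2-:4]`. Its carbon C8 carries a single hydrogen and is joined to N1 by a triple bond as drawn. N1 bears the formal positive charge and has C4 as its other neighbour. C4 is a methylene end with the formal negative charge. The partner is `C[C:6](C1CCCC1)=[CH2:2]`. Its double bond joins C2, a bare methylene end with two hydrogens, to C6, which carries a methyl group and a cyclopentyl ring. The two ends of that double bond differ in what is attached: hydrogen alone on C2, two carbon substituents on C6.

Which atoms can meet? Each end of the first molecule can bond to either end of the double bond, and two pairings result. Path 2 is drawn as `[CH:8]#[N+:1][CH2-:4].C[C:6](C1CCCC1)=[CH2:2]>>C[C@@:6]1(C2CCCC2)[CH:8]=[N:1][CH2:4][CH2:2]1`. Here C8-C6 forms and C4-C2 forms, and C6 ends up next to C8, the carbon of the new carbon-nitrogen double bond. Path 1 is drawn as `[CH:8]#[N+:1][CH2-:4].C[C:6](C1CCCC1)=[CH2:2]>>C[C@:6]1(C2CCCC2)[CH2:4][N:1]=[CH:8][CH2:2]1`. Here C8-C2 forms and C4-C6 forms, and C6 ends up next to the methylene C4. Two bonds form on each path. On both paths C6-C2 drops to a single bond. Each product as drawn holds a five-membered ring with one nitrogen in it.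

Which pairing should meet the lower barrier? The forecaster reasoned that the alkene had no strong polarisation. It thought that orbital matching would give only a small push. The forecaster argued that the methylene end C4 would press the methyl and cyclopentyl groups on C6 against the forming ring. It reasoned that the slender end C8 with its single hydrogen would slip past those groups with ease. The forecaster expected that path 2 would have the lower barrier.

Now the energies of the two saddle points. The setting, unless another is named: electronic energy, ωB97M-V/def2-TZVP//B3LYP-D3(BJ)/def2-SVP, the gas phase, with a barrier measured from the separated molecules. The blind forecast that path 2 would have the lower barrier does not hold: the barrier in electronic energy above the separated molecules at ωB97M-V/def2-TZVP//B3LYP-D3(BJ)/def2-SVP in the gas phase on path 1, 10.4 kcal/mol, and that on path 2, 9.5 kcal/mol, are about the same. Side by side, the barrier in electronic energy above the separated molecules at ωB97M-V/def2-TZVP//B3LYP-D3(BJ)/def2-SVP in the gas phase of path 2 and that of path 1 lie 0.9 kcal/mol apart, which counts as about the same. As for the fork itself, path 2 and path 1 lie too close to name a winner.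

What do the two saddle points look like? The new bonds can be followed from the separated molecules to the product. By bond order is meant the Wiberg bond order in the IAO basis, by charge the IAO charge, at B3LYP-D3(BJ)/def2-SVP. Along path 2, C8-C6 stands at 24% of its change in bond order at the transition state of path 2, while C4-C2 stands at 26% of its change in bond order. C4-C2 and C8-C6 are about equally far along at the transition state of path 2. Path 1 comes next: C8-C2 stands at 25% of its change in bond order at the transition state of path 1, while C4-C6 stands at 25% of its change in bond order. C8-C2 and C4-C6 are about equally far along at the transition state of path 1. Where on the way do these structures stand? The transition state is early in both paths.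

Next, the charges, starting with the atoms of the first molecule. The two paths are about the same in the charge on C8 and the charge on C4, all at the transition state. The alkene carbons remain to be looked at. C2 is the bare methylene end on both paths, and C6 is the carbon with the methyl group and the cyclopentyl ring. Path 2 shows -0.34 e on C2 at the transition state of path 2 and 0.03 e on C6. Path 1 shows -0.31 e on C2 at the transition state of path 1 and -0.01 e on C6.

What of the products? Each ring holds the same atoms, with C6 in a different place. The reaction energy in electronic energy between the separate, relaxed molecules of the two sides at ωB97M-V/def2-TZVP//B3LYP-D3(BJ)/def2-SVP in the gas phase on path 1, -75.2 kcal/mol, and that on path 2, -75.1 kcal/mol, are about the same.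

A second pair of barriers remains to be read. The barrier in electronic energy above the separated molecules at B3LYP-D3(BJ)/def2-SVP in the gas phase on path 1, 7.6 kcal/mol, and that on path 2, 6.8 kcal/mol, are about the same.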